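`[H]/N=[C:7]1/C[CH:1]1[NH2:3]`

Student: If a paper quotes a barrier for this ring opening, how far does that number depend on the level named beside it?

Tutor: Begin with the bonds. C7-H1 forms, while C1-H1 breaks and C1-C7 breaks. The reactant `[H]/N=[C:7]1/C[CH:1]1[NH2:3]` is a three-membered carbon ring. C7 carries the exocyclic imine nitrogen, and C1 carries the hydrogen H1 and the amino nitrogen N3. A methylene carbon joins C1 and C7 on the other side. In the product `[H]/N=[CH:7]/C[C-:1]=[NH2+:3]` the ring is open. The former H1 now stands on C7, the methylene carbon still links C7 to C1, and C1 is drawn with a negative formal charge beside a positively charged N3. C1-N3, drawn single in the reactant, rises to a double bond. At the saddle point C1, C7 and H1 form a ring of three reacting atoms, and C1-N3 lies outside that ring.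

The saddle point and the minima on both sides of it were optimised at B3LYP-D3(BJ)/def2-SVP. Every other level is a single point on those geometries. Two questions are open. What does going from the geometry's own level to each other level do to the barrier? And how high is the barrier at each level?

A convention comes before any energy: unless something else is named, an energy here is an electronic energy at B3LYP-D3(BJ)/def2-SVP in the gas phase, and a barrier is counted from the minimum at the reactant end of the path.

Take the shifts in the order of the level names, beginning with the same functional and basis set without the dispersion term. Set against B3LYP-D3(BJ)/def2-SVP, B3LYP/def2-SVP//B3LYP-D3(BJ)/def2-SVP moves the barrier, counted from the minimum at the reactant end of the path, by 0.2 kcal/mol, which counts as about the same, both in electronic energy in the gas phase. Next comes the level with another functional and the triple-zeta basis set. Set against B3LYP-D3(BJ)/def2-SVP, M06-2X/def2-TZVP//B3LYP-D3(BJ)/def2-SVP raises the barrier, counted from the minimum at the reactant end of the path, by 3.0 kcal/mol, both in electronic energy in the gas phase. The remaining level keeps that basis set. Set against B3LYP-D3(BJ)/def2-SVP, ωB97M-V/def2-TZVP//B3LYP-D3(BJ)/def2-SVP raises the barrier, counted from the minimum at the reactant end of the path, by 4.3 kcal/mol, both in electronic energy in the gas phase.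

Now the barriers themselves, for the transfer of H1 and the opening of the ring: with the saddle point and the minima on both sides kept as optimised at B3LYP-D3(BJ)/def2-SVP, the barrier in electronic energy above the minimum at the reactant end of the path in the gas phase comes to 64.2 kcal/mol at B3LYP-D3(BJ)/def2-SVP, 63.9 kcal/mol at B3LYP/def2-SVP, 67.2 kcal/mol at M06-2X/def2-TZVP and 68.5 kcal/mol at ωB97M-V/def2-TZVP.

That leaves the energy between the two ends of the path. At the geometry's own level the opening to the product has a reaction energy of 12.1 kcal/mol in electronic energy between the minima at the two ends of the path at B3LYP-D3(BJ)/def2-SVP in the gas phase. For the second level the calculation gives a reaction energy of 11.9 kcal/mol in electronic energy between the minima at the two ends of the path at B3LYP/def2-SVP//B3LYP-D3(BJ)/def2-SVP in the gas phase. The third level yields a reaction energy of 14.1 kcal/mol in electronic energy between the minima at the two ends of the path at M06-2X/def2-TZVP//B3LYP-D3(BJ)/def2-SVP in the gas phase. The fourth level comes with a reaction energy of 11.0 kcal/mol in electronic energy between the minima at the two ends of the path at ωB97M-V/def2-TZVP//B3LYP-D3(BJ)/def2-SVP in the gas phase.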